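Student: Which bonds change in this step, and what margin do I keep on its barrier?

Tutor: Start with the groups on the reacting atoms in `CC[CH2:6][C:7](C)(C)[N+:9](=[O:5])[O-:3]>>CC[CH:6]=[C:7](C)C.[N:9](=[O:5])[OH:3]`. As drawn, from left to right, this step is a five-centre loss of nitrous acid from a nitroalkane. C7 bears the nitro group through C7-N9, and it also carries two methyl groups and C6. C6 is a methylene carbon with H6, a second hydrogen and an ethyl group. In the nitro group, N9 has a formal positive charge, O5 is double-bonded to it, and O3 is single-bonded to it with a formal negative charge. Two bonds break, H6-C6 and C7-N9, and one forms, H6-O3: H6 passes from C6 to O3. C6-C7 rises to a double bond in `CC[CH:6]=[C:7](C)C`. The other product, `[O:5]=[N:9][OH:3]`, is nitrous acid, with the former H6 on O3 and no formal charge on N9 or O3.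

The structures are the gas-phase ones throughout, and a solvent model is laid on them in single-point calculations; barriers are heights above the reactant at its lowest located minimum; all barriers rest on electronic energies from B3LYP-D3(BJ)/def2-SVP. For this step a barrier of 42.4 kcal/mol in a conductor-like polarizable continuum model of acetonitrile stands beside one of 42.5 kcal/mol in the SMD (solvation model based on density) continuum model of acetonitrile; the shift with the change of model is +0.1 kcal/mol. With 74 steps of this class counted, the median shift of the barrier is +0.4 kcal/mol; eight of ten lie between +0.1 kcal/mol and +0.7 kcal/mol; this step, itself counted, lies at the lower edge of that span. When a further step of the class is taken up, the estimate of the barrier in the SMD model of acetonitrile is the value in the conductor-like model of acetonitrile plus 0.4 kcal/mol, in most cases within 0.3 kcal/mol, the farthest that the span runs from its median; the margin speaks of the shift alone and leaves open whether either model is right; with 0.3 kcal/mol of margin on 0.4 kcal/mol, eight cases of ten share the sign of the shift, while its size runs from +0.1 kcal/mol to +0.7 kcal/mol. Worked through for this step, 42.4 kcal/mol plus 0.4 kcal/mol equals 42.8 kcal/mol; computed in the SMD model of acetonitrile, the barrier is 42.5 kcal/mol; the gap, 0.3 kcal/mol, lies inside the margin; had nothing been added, only 0.1 kcal/mol would lie between the two: this step is served better without the rule.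

How often such an estimate holds was counted on some computed cases of the class; for further cases it may hold less often.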